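Let us begin at the reactant end of the path, where every bond still stands as drawn. You have `C[Se@@:6](=[O:2])[CH2:1][CH2:7]C(F)(F)F` in front of you. Read it atom by atom. Se6 carries a methyl group, the oxygen O2 through a double bond, and the methylene carbon C1. C1 is joined to C7, and C7 bears the trifluoromethyl group and the hydrogen H7 that interests us.

Now look at the product side: `C[Se:6][OH:2]` and `FC(F)(F)[CH:7]=[CH2:1]`. What has to happen to get there? H7-O2 forms. H7-C7 breaks. C1-Se6 breaks. C7-C1 rises to a double bond, and Se6-O2 drops to a single bond. Count the atoms involved: H7, O2, Se6, C1, C7. At the transition state the reacting atoms form a ring of five.

That leaves you with questions which the drawing alone cannot settle. Where on the path does the transition state lie? How high is it? Does the hydrogen leave C7 and reach O2 in one motion, or in two? And where do the atoms stand at the end of the stretch in which the bonds change?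

Two conventions, and then we walk. On the bonds, the bond orders are of Wiberg's kind, in the IAO basis. On the energies, barriers are counted from the minimum at the reactant end of the path; unless something else is named they are given in electronic energy, in the gas phase, at B3LYP-D3(BJ)/def2-SVP.

Where is the top? In the calculation, the transition state comes at 31% of the stretch of the path in which the bonds change. So go there and look at the hydrogen and its two partners, C7 and O2, and then at the selenium end of the ring. 31% into the stretch of the path in which the bonds change, the electronic energy at B3LYP-D3(BJ)/def2-SVP in the gas phase stands at 15.7 kcal/mol above the minimum at the reactant end of the path; H7-O2 is 1.23 Å long (bond order 0.46), H7-C7 is 1.39 Å long (0.43), C1-Se6 is 2.38 Å long (0.54).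

You are standing on the summit, so this is the place to name the height. Along this path the computed structure carries a barrier of 15.7 kcal/mol in electronic energy above the minimum at the reactant end of the path at B3LYP-D3(BJ)/def2-SVP in the gas phase. Energies taken again on the same geometry yield a barrier of 21.9 kcal/mol in electronic energy above the minimum at the reactant end of the path at ωB97M-V/def2-TZVP//B3LYP-D3(BJ)/def2-SVP in the gas phase.

Now the question about the hydrogen. Is it handed over in one motion? Following the two bonds to H7, the calculation finds that along the path H7-C7 and H7-O2 change together. You can pin this down with the point at which each bond is midway: H7-C7 reaches half of its change at 31% of the stretch of the path in which the bonds change, and H7-O2 reaches half of its change at 31% of that stretch.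

And the bond to selenium? For that one, C1-Se6 reaches half of its change at 37% of that stretch. At the summit itself, H7-C7 is further along than C1-Se6 at the transition state.

Does the path show any break in its course? As computed, the path has a single stage.

What remains is the far end. Look at three things there: whether H7 sits at a normal distance from O2, how much space lies between H7 and C7, and how much between C1 and Se6, where the two product molecules part. 100% into the stretch of the path in which the bonds change, the electronic energy at B3LYP-D3(BJ)/def2-SVP in the gas phase stands at 1.4 kcal/mol above the minimum at the reactant end of the path; H7-O2 is 0.98 Å long (bond order 0.82), H7-C7 is 2.06 Å long (0.05), C1-Se6 is 2.96 Å long (0.11).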